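`C[C@H](Cl)[CH:8]=[O+:6][BH3-:5]`

A: H5-C8 has to form and B5-H5 has to break in `C[C@H](Cl)[CH:8]=[O+:6][BH3-:5]>>C[C@H](Cl)[CH2:8][O:6][BH2:5]`. C8-O6 is drawn double on the left and single on the right. On the left, B5 carries three hydrogens, C8 carries one, and the formal charges stand on O6 and B5; on the right, B5 carries two hydrogens, C8 carries two, and there are no formal charges. C8 stays joined to the carbon that bears the chlorine and the methyl group. The step drawn here, read from left to right, is a hydride shift from boron to carbon in the Lewis adduct of a borane and a carbonyl compound.

B: How high is the saddle point between those two structures? And when you say barrier, which kind of energy do you mean, and counted from where?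

A: We start with one convention: what follows is electronic energy at ωB97M-V/def2-TZVP on geometries from B3LYP-D3(BJ)/def2-SVP in the gas phase wherever nothing else is named, with each barrier counted from the reactant at its lowest located minimum. On that footing the step has a barrier in electronic energy above the reactant at its lowest located minimum at ωB97M-V/def2-TZVP//B3LYP-D3(BJ)/def2-SVP in the gas phase that comes to 13.5 kcal/mol.

B: What happens once the molecule vibrates, even at rest?

A: Next comes a barrier in electronic energy with zero-point energy above the reactant at its lowest located minimum at ωB97M-V/def2-TZVP//B3LYP-D3(BJ)/def2-SVP in the gas phase that comes to 12.6 kcal/mol. Going from electronic energy to electronic energy with zero-point energy at B3LYP-D3(BJ)/def2-SVP in the gas phase moves the barrier, counted from the reactant at its lowest located minimum, by 0.9 kcal/mol, which counts as about the same.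

B: And the enthalpy?

A: Here the step shows a barrier in enthalpy above the reactant at its lowest located minimum at ωB97M-V/def2-TZVP//B3LYP-D3(BJ)/def2-SVP in the gas phase that comes to 12.3 kcal/mol. Going from electronic energy to enthalpy at B3LYP-D3(BJ)/def2-SVP in the gas phase lowers the barrier, counted from the reactant at its lowest located minimum, by 1.2 kcal/mol.

B: And the next one along?

A: The calculation places a barrier in free energy (harmonic, 1 atm) above the reactant at its lowest located minimum at ωB97M-V/def2-TZVP//B3LYP-D3(BJ)/def2-SVP in the gas phase that comes to 12.8 kcal/mol. Going from electronic energy to free energy (harmonic, 1 atm) at B3LYP-D3(BJ)/def2-SVP in the gas phase moves the barrier, counted from the reactant at its lowest located minimum, by 0.7 kcal/mol, which counts as about the same.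

B: What about the treatment of the low modes?

A: That choice gives a barrier in free energy (low modes after Grimme, 1 atm) above the reactant at its lowest located minimum at ωB97M-V/def2-TZVP//B3LYP-D3(BJ)/def2-SVP in the gas phase that comes to 12.8 kcal/mol.

B: What does the standard state do to these figures, and what is it, exactly?

A: The standard state of a free energy fixes the concentration to which every species in it is referred. Changing it gives a barrier in free energy (harmonic, 1 M) above the reactant at its lowest located minimum at ωB97M-V/def2-TZVP//B3LYP-D3(BJ)/def2-SVP in the gas phase that comes to 12.8 kcal/mol. Beside it stands a barrier in free energy (low modes after Grimme, 1 M) above the reactant at its lowest located minimum at ωB97M-V/def2-TZVP//B3LYP-D3(BJ)/def2-SVP in the gas phase that comes to 12.8 kcal/mol.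

B: Every one of these starts from the reactant at its lowest located minimum. Does the path itself begin somewhere else?

A: The minimum at the reactant end of the path is a starting point of its own. From that minimum the step has a barrier in electronic energy above the minimum at the reactant end of the path at ωB97M-V/def2-TZVP//B3LYP-D3(BJ)/def2-SVP in the gas phase that comes to 13.2 kcal/mol.

B: And where does the step lead?

A: The path has a -41.9 kcal/mol reaction energy in electronic energy between the minima at the two ends of the path at B3LYP-D3(BJ)/def2-SVP in the gas phase. It also has a -42.6 kcal/mol reaction energy in electronic energy between the minima at the two ends of the path at ωB97M-V/def2-TZVP//B3LYP-D3(BJ)/def2-SVP in the gas phase.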